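On seeing the two structures, the forecaster thought of the ring of the one molecule and the triple bond of the other as the parts that should meet. The step as drawn is `O=c1o[cH:3][c:5](C(F)(F)F)[cH:6][cH:1]1.C[C:7]#[C:2]Br>>C[C:7]1=[C:2](Br)[C@@H:3]2OC(=O)[C@H:1]1[CH:6]=[C:5]2C(F)(F)F`. The step drawn here, read from left to right, is a Diels-Alder reaction of a 2-pyrone with an alkyne. Partner A is `O=c1[cH:1][cH:6][c:5](C(F)(F)F)[cH:3]o1`, which bears C1, C3, C5 and C6, and partner B is `C[C:7]#[C:2]Br`, which bears C2 and C7.

Partner A is a six-membered ring that holds one oxygen atom, with a carbonyl carbon beside that oxygen. Going round from the ring oxygen, the atoms are C3, C5, C6 and C1, and C1 is bonded to the carbonyl carbon. The trifluoromethyl group stands on C5. Partner B has a methyl group on C7 and a bromine atom on C2, with a triple bond between those two carbons. Two bonds form, C1-C7 and C3-C2. The product keeps the ester bridge between C3 and C1, C7-C2 is drawn there as a double bond, C6-C5 rises to a double bond, and C1-C6 and C5-C3 drop to single bonds.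

The forecaster pictured the four-carbon unit from C3 through C5 and C6 to C1 closing onto the triple bond of partner B. It reasoned, mistakenly, that C3 would be the electron-rich end of that unit and that C1 would be the electron-poor end; in fact the ring oxygen and the carbonyl group make C1 the richer end and C3 the poorer. The trifluoromethyl group on C5 was thought to drain the ring further. On the other partner the forecaster argued that the bromine would withdraw from C2 and that the methyl group would push density onto C7. It concluded, probably mistakenly, that C2 should be the more electrophilic of the two alkyne carbons; the methyl group tends instead to make C2 the richer carbon. On the forecaster's premises, joining C3 to C2 and C1 to C7 would be the matched pairing, so C3-C2 should stand clearly further on than C1-C7 at the transition state. The forecaster expected bond lengths of the ordinary kind for a closure of two bonds, with C3-C2 the shorter and C1-C7 the longer by a clear margin. For the barrier the forecaster reasoned that an alkyne would be a poor partner for this ring and that the pyrone would give up its delocalization on addition. It thought that the cost of bringing two molecules together would then come on top of the electronic barrier. As for the place of the transition state on the path, the forecaster expected it to be central.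

The distances at the saddle point come first. The optimised structure has C3-C2 at 2.12 Å at the transition state. The forecast of 2.15 Å for C3-C2 came out 0.03 Å too long, which counts as a hit. The same structure has C1-C7 at 2.43 Å; the forecast of 2.45 Å for C1-C7 came out 0.02 Å too long, which counts as a hit. In the product these distances become C1-C7 at 1.54 Å at the product end of the path and C3-C2 at 1.52 Å.

The next question is how far the bonds have come. Bond orders are Wiberg bond orders in the IAO basis and charges are IAO charges, at B3LYP-D3(BJ)/def2-SVP. Inside the ring of partner A, the saddle point shows a bond order of 1.40 for C6-C5 at the transition state, a bond order of 1.45 for C1-C6 and a bond order of 1.32 for C5-C3. The triple bond of partner B has a bond order of 2.37 for C7-C2. On the forming bonds the same structure has a bond order of 0.37 for C3-C2 and a bond order of 0.24 for C1-C7. C3-C2 has made 38% of its change in bond order, and C1-C7 has made 26% of its change in bond order. The two forming bonds have made 32% of their change in bond order on average, with a synchronicity of 0.81 at the transition state. The blind forecast that the transition state would be central does not hold: the transition state is early.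

Turning to the frontier orbitals of the two molecules, the gap from the HOMO of partner A to the LUMO of partner B at B3LYP-D3(BJ)/def2-SVP, 7.6 eV, is larger than the gap from the HOMO of partner B to the LUMO of partner A at B3LYP-D3(BJ)/def2-SVP, 4.5 eV. Between the partners, the saddle point has a net charge of -0.02 e on partner A at the transition state and a net charge of 0.02 e on partner B at the transition state.

What remains is the height of the step. Unless something else is named, an energy here is a free energy (harmonic, 1 M) at ωB97M-V/def2-TZVP on geometries from B3LYP-D3(BJ)/def2-SVP in the gas phase, and a barrier is counted from the separated molecules. Over the whole step the calculation gives a reaction energy of -30.0 kcal/mol in free energy (harmonic, 1 M) between the separate, relaxed molecules of the two sides at ωB97M-V/def2-TZVP//B3LYP-D3(BJ)/def2-SVP in the gas phase. For the climb to the saddle point it returns a barrier in free energy (harmonic, 1 M) above the separated molecules at ωB97M-V/def2-TZVP//B3LYP-D3(BJ)/def2-SVP in the gas phase that comes to 34.0 kcal/mol. The blind forecast of 32.0 kcal/mol for the barrier in free energy (harmonic, 1 M) above the separated molecules at ωB97M-V/def2-TZVP//B3LYP-D3(BJ)/def2-SVP in the gas phase came out 2.0 kcal/mol too low, which counts as a hit.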